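`O=C1C(=[C:4]([N:2]2[CH2:6][CH2:7][N:8]([CH2:1][CH2:5]2)[CH2:3]CCN(C)C)C(c2ccccc12)=O)C`

A benzene ring is fused to a quinone ring, and the quinone ring carries a methyl group on one carbon and, on the adjacent carbon C4, a piperazine ring attached through N2. The structure is `O=C1C(=[C:4]([N:2]2[CH2:6][CH2:7][N:8]([CH2:1][CH2:5]2)[CH2:3]CCN(C)C)C(c2ccccc12)=O)C`. The moving part is the piperazine ring itself, read in order as C5-C1-N8-C7-C6-N2. The motion is a piperazine ring moving out of its chair. N2 and N8 lie opposite each other in that ring, with C5 and C1 along one side and C6 and C7 along the other, and N8 bears through C3 a propyl chain ending in a dimethylamino group. Energies and coordinates are those of OrbMol v2, a neural network potential.

The forecaster began with the ring atoms C5, C1, C7 and C6, which had to twist about their ring bonds through an almost eclipsed arrangement, and took that torsional cost as the main part of the barrier. It judged the cost a little below that of cyclohexane, because the nitrogens carry no substituent on their lone-pair side. It read N2, bonded to the quinone carbon C4, as a nitrogen donating into the carbonyl and flatter than an ordinary amine, though the adjacent methyl and carbonyl groups seemed to turn the piperazine out of the quinone plane and leave that donation partial. It reckoned that this flattening already distorted the chair near N2 and took a little off the barrier, while any change in donation along the way added a little back. It then took the start for the less favoured chair, with the chain at C3 axial on N8 and in gauche contact with axial hydrogens. It reasoned that this strain eased as the ring opened, trimming both the barrier and the end point, and that C3 could become pseudo-equatorial in the twist-boat. It gave the dimethylamino tail almost no part, and it settled on a moderate barrier with the end point clearly above the start.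

C3 on N8 is axial in the starting chair. The path starts from this chair, which need not be the lower one. The potential approximates ωB97M-V/def2-TZVPD. From the chair the ring passes to a boat-like form. C4-N2 turns as well on the way. The total of the bond angles around N2 goes from about 360° in the chair to 355° in the transition state and to about 350° in the boat-like form. The ring's puckering amplitude reads 0.58 Å in the transition state, against 0.54 Å in the chair and 0.74 Å in the boat-like form. Energies are gas-phase electronic energy, measured from the first minimum, save where noted. The passage from the first minimum to the second crosses a barrier of 8.4 kcal/mol in electronic energy. The path began from one initial conformer. On the barrier in electronic energy the forecaster said 8.5 kcal/mol, which is 0.1 kcal/mol too high. The second minimum sits 4.9 kcal/mol above the first in electronic energy. The guess for end minus start in electronic energy, 4.0 kcal/mol, came out 0.9 kcal/mol too low. The profile also holds a return barrier of 3.5 kcal/mol in electronic energy and a barrier of 8.2 kcal/mol in free energy at 298 K, Grimme's treatment of low modes. In free energy at 298 K, the end minus the start is 4.9 kcal/mol. Other ways out of this chair, and the other chair, were not computed.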